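`C[CH:8](C#N)[C:4]#[N:1]`

As drawn, C8 carries a hydrogen, a methyl group and two cyano groups, and the reaction reads `C[CH:8](C#N)[C:4]#[N:1]>>C[C@@H:8](C#N)[N+:1]#[C-:4]`. This step is classed by the bonds that change in it: a carbon-nitrogen bond forms and a carbon-carbon bond breaks; the other members are steps that start from one molecule, taken from two public data sets and computed anew, that share this pattern. In the steps of one class the same bonds change and the same ones share an atom; the members have at most 10 non-hydrogen atoms. The reactant is methylmalononitrile, an open chain with no ring anywhere. Its two cyano groups are identical as drawn, and the labels pick out one of them: C4 is the carbon of that group, bonded directly to C8, and N1 is its nitrogen, the terminal atom, bonded to C4 alone through a triple bond. Neither atom carries a formal charge in the reactant. The three reacting atoms stand in a row, with C4 in the middle and C8 and N1 at the ends. Between the two structures C8-C4 breaks and C8-N1 forms, which moves the attachment of the group from its carbon to its nitrogen. What is new in the product is an isocyano group: N1 is bonded to C8 and to C4 and has a formal positive charge, and C4 is now the terminal atom, with a formal negative charge. C8 in the product bears hydrogen, methyl, cyano and isocyano, four different groups, and the product is drawn as one enantiomer; in the reactant two of its groups are identical. Electronic energies in the gas phase, barriers from the minimum at the reactant end of the path; both levels on geometries from B3LYP-D3(BJ)/def2-SVP. At B3LYP-D3(BJ)/def2-SVP this step's barrier is 63.0 kcal/mol, at ωB97M-V/def2-TZVP 58.2 kcal/mol: a move by -4.8 kcal/mol. Of its class 297 steps are computed alike: for them that move has a median of -1.9 kcal/mol, and eight of ten lie between -5.2 kcal/mol and +5.7 kcal/mol: this step lies inside that span. The class's median move, -1.9 kcal/mol, is smaller than the allowance, so it is the allowance that counts; take the barrier at B3LYP-D3(BJ)/def2-SVP of a next step computed alike and add the median of its class; the barrier at ωB97M-V/def2-TZVP should lie within 7.6 kcal/mol of that: it held in eight of ten or more of these steps. With nothing added this step's barriers at B3LYP-D3(BJ)/def2-SVP and at ωB97M-V/def2-TZVP lie 4.8 kcal/mol apart; with the median added the sum reads 61.1 kcal/mol and misses by 2.9 kcal/mol: within the allowance. The 297 steps counted include this step.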